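Which molecules stand on each side of this step, which bonds between its labelled atoms change, and where does the step stand in its class? The groups at the reacting atoms stand in the drawing: `C[C:5](C)(C1CCCC1)[c:3]1[n:6][o:4][c:7](=O)[o:8]1>>C[C:5](C)(C1CCCC1)[N:6]=[C:3]=[O:8].O=[C:7]=[O:4]`. As drawn, from left to right, this step is a loss of carbon dioxide from a dioxazolone to an isocyanate (the Lossen type).

The dioxazolone ring of the reactant is five-membered, with two carbons, one nitrogen and two oxygens. Its atoms run from C3 through N6, O4 and C7 to O8, and O8 closes back onto C3. C3 carries C5 outside the ring, and C5 bears two methyl groups and a cyclopentyl ring. C7 carries a carbonyl oxygen outside the ring. Two molecules stand on the product side. One is the isocyanate, an open chain that runs C5, N6, C3, O8. The other is carbon dioxide, built from C7, O4 and the carbonyl oxygen of C7. One new bond appears: C5-N6 forms. C5 passes from C3 to N6, and C5-C3 breaks. The ring opens at two places: N6-O4 breaks and C7-O8 breaks. C3-O8 rises to a double bond in the isocyanate, and O4-C7 rises to a double bond in carbon dioxide.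

Reaction energies are differences between the separate, relaxed molecules of the two sides; only the level of the energy changes: the geometries are those of B3LYP-D3(BJ)/def2-SVP; all energies are electronic energies in the gas phase. For this step the calculation gives a reaction energy of -41.3 kcal/mol at M06-2X/def2-TZVP and of -39.4 kcal/mol at ωB97M-V/def2-TZVP: the reaction energy shifts by +1.9 kcal/mol. Among the 256 steps counted for this class, the shift has a median of +1.6 kcal/mol, eight of ten from +1.4 kcal/mol to +1.9 kcal/mol; this step, one of those counted, lies at the upper end of that span. Given a further step of the class, the reaction energy at ωB97M-V/def2-TZVP is estimated as the one at M06-2X/def2-TZVP plus 1.6 kcal/mol; the margin is 0.3 kcal/mol, that span's farthest reach from its median; that margin is on the change of level alone. For this step the rule yields -41.3 kcal/mol plus 1.6 kcal/mol, that is -39.7 kcal/mol; at ωB97M-V/def2-TZVP the calculation gives -39.4 kcal/mol, a gap of 0.3 kcal/mol, inside the margin.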